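The forecaster had the drawn structures, the bonds that change, the level and the medium to go on; every energy and every geometry of the calculation stayed hidden from it. The step it faced is `Clc1ccc([C:6]2=[CH:1][C@H:4]3O[C@@H:9]2[CH:5]=[CH:3]3)cc1>>Clc1ccc([C:6]#[CH:1])cc1.o1[cH:4][cH:3][cH:5][cH:9]1`. As drawn, from left to right, this step is a retro-Diels-Alder loss of an alkyne from a 7-oxanorbornadiene to a furan.

The drawing alone settles a good deal. In the reactant an oxygen atom bridges C4 and C9. C4 is also bonded to C1 and C3, and C9 to C6 and C5. C1 and C6 share a double bond, and so do C3 and C5. C6 carries the chlorophenyl ring, while C1 carries a hydrogen. Two bonds break, C4-C1 and C9-C6. As drawn, C6-C1 rises to a triple bond, C4-C3 and C5-C9 rise to double bonds, and C3-C5 drops to a single bond. The oxygen stays on C4 and C9, which places it in the furan ring.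

The two breaking bonds differ in their surroundings, and the forecast started from that difference. The forecaster reasoned that conjugation with the aryl ring would stabilise the electron density developing at C6. It concluded that C9-C6 should be the longer of the two bonds at the transition state. Both bonds were expected to stretch beyond bonding distance. The transition state should lie roughly midway between reactant and products. For the barrier, the forecaster argued that the oxygen bridge would weaken the bridge bonds relative to an all-carbon analog. It judged that making a triple bond would work against that lowering.

The computed path begins at a minimum with C4-C1 at 1.54 Å at the reactant end of the path and C9-C6 at 1.56 Å. The saddle point, a structure with a single imaginary frequency of 489i cm-1, has C4-C1 at 1.94 Å at the transition state. The forecast of 2.15 Å for C4-C1 came out 0.21 Å too long. The other breaking bond has C9-C6 at 2.38 Å. The forecast of 2.35 Å for C9-C6 came out 0.03 Å too short, which counts as a hit.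

Lengths describe the saddle point in one way; bond orders describe it in another. By bond order is meant the Wiberg bond order in the IAO basis, by charge the IAO charge, at B3LYP-D3(BJ)/def2-SVP. The two breaking bonds show a bond order of 0.52 for C4-C1 at the transition state and a bond order of 0.28 for C9-C6. Within the ring of the coming furan the calculation has a bond order of 1.25 for C4-C3, a bond order of 1.35 for C5-C9 and a bond order of 1.54 for C3-C5. The coming alkyne has a bond order of 2.34 for C6-C1.

How far along the path does this structure stand? C4-C1 has covered 47% of the way to its product bond order, and C9-C6 has covered 70% of the way to its product bond order. On average the two breaking bonds stand at 59% of their change in bond order. The blind forecast that the transition state would be central holds: the transition state is central.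

The sequence of events is a separate question. At the transition state, C4-C1 is less advanced than C9-C6, and along the path C9-C6 changes before C4-C1. Along the path the bonds change in one stage. The motion across the saddle point can be read from the imaginary mode itself: of the stretching of the two breaking bonds in the imaginary mode, C4-C1 makes up 66%.

Energy remains to be discussed. Energies are given in free energy (low modes after Grimme, 1 M) at B3LYP-D3(BJ)/def2-TZVP//B3LYP-D3(BJ)/def2-SVP in the gas phase, unless something else is named, and a barrier is counted from the minimum at the reactant end of the path. Between the two ends of the path the calculation places a -2.2 kcal/mol reaction energy in free energy (low modes after Grimme, 1 M) between the minima at the two ends of the path at B3LYP-D3(BJ)/def2-TZVP//B3LYP-D3(BJ)/def2-SVP in the gas phase. For the climb to the saddle point, on the geometries optimised at B3LYP-D3(BJ)/def2-SVP, the saddle point's and those of the minima on both sides, the barrier in free energy (low modes after Grimme, 1 M) above the minimum at the reactant end of the path in the gas phase comes to 31.6 kcal/mol at B3LYP-D3(BJ)/def2-SVP, 32.1 kcal/mol at B3LYP/6-31G(d), 36.3 kcal/mol at M06-2X/6-31G(d), 35.8 kcal/mol at PBE0-D3(BJ)/def2-TZVP and 29.9 kcal/mol at B3LYP-D3(BJ)/def2-TZVP. The blind forecast of 32.0 kcal/mol for the barrier in free energy (low modes after Grimme, 1 M) above the minimum at the reactant end of the path at B3LYP-D3(BJ)/def2-TZVP//B3LYP-D3(BJ)/def2-SVP in the gas phase came out 2.1 kcal/mol too high. On the same geometries the more reliable ωB97M-V/def2-TZVP puts this step's reaction energy about 6 kcal/mol higher than B3LYP-D3(BJ)/def2-TZVP does, which would make it about +4 kcal/mol in free energy. In free energy the path therefore ends above its start, not below.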